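`Br/[CH:8]=[CH:4]/[CH:2]=[CH2:3].O=C1C=C(Cl)C(=O)[CH:5]=[CH:1]1>>O=C1C=C(Cl)C(=O)[C@H:5]2[CH2:3][CH:2]=[CH:4][C@@H:8](Br)[C@@H:1]12`

`C/[CH:8]=[CH:4]/[CH:2]=[CH2:3].O=C1C=C(Cl)C(=O)[CH:5]=[CH:1]1>>C[C@@H:8]1[CH:4]=[CH:2][CH2:3][C@@H:5]2C(=O)C(Cl)=CC(=O)[C@H:1]12`

As drawn, from left to right, either reaction is a Diels-Alder reaction.

The single change between the two structures is the group on C8: a bromine atom in the bromo member, a methyl group in the methyl member. In each member, the first reactant is an open-chain diene of four carbons, C3, C2, C4 and C8, with double bonds at C3-C2 and C4-C8. The second reactant is the same in both: a chlorinated quinone, a six-membered ring with two carbonyl groups, a double bond whose carbon carries the chlorine atom, and a second ring double bond, C5-C1, with a hydrogen on each carbon. Two bonds form, C3-C5 and C8-C1, and no bond breaks. C5-C1 drops to a single bond, as do C3-C2 and C4-C8, and C2-C4 rises to a double bond. The changed group stands on C8, an end of the diene and an atom of the new bond C8-C1. The chlorine atom stands on a ring carbon bonded to neither C5 nor C1. Each product holds a new six-membered ring of C5, C3, C2, C4, C8 and C1, with its double bond at C2-C4, fused at C5-C1 to the quinone ring, which keeps both carbonyl groups and the chlorine-bearing double bond. The bromine atom or methyl group remains on C8, now a ring carbon bonded to C4 and C1.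

Each structure is optimised at B3LYP-D3(BJ)/def2-SVP, and the harmonic frequencies are computed on it at the same level; at 1.0 kcal/mol or less a gap counts as too close to call; every barrier below is computed at B3LYP-D3(BJ)/def2-SVP in the gas phase; the zero of both barriers is the separated molecules; 298.15 K and 1 atm, ideal gas, are the conditions of the free energies; the free energy, unlike the electronic energy, counts that two separate molecules give up free motion to reach one saddle point.

The barriers in electronic energy are 6.7 kcal/mol for the bromo member and 3.9 kcal/mol for the methyl member; the gap is 2.8 kcal/mol, and the lower barrier is the methyl member's.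

In free energy the barrier is 22.4 kcal/mol for the bromo member and 19.2 kcal/mol for the methyl member; the gap is 3.2 kcal/mol, and the lower barrier is the methyl member's.

With the change of the kind of energy the bromo member's barrier moves by +15.7 kcal/mol and the methyl member's by +15.3 kcal/mol; with its sign, as the methyl member's barrier less the bromo member's, the gap reads -2.8 kcal/mol and then -3.2 kcal/mol: a move of 0.4 kcal/mol.

For the 3,505 pairs counted in this class, which 3,749 reactions make up, a single barrier moves by a median of 15.0 kcal/mol, the gap of a pair by a median of 0.3 kcal/mol, signs left aside; eight of ten gaps stay within 0.7 kcal/mol; the order that is called in electronic energy, in 2,051 pairs, stands in free energy in 1,832, is turned round in 1 and is too close to call in 218; this pair is one of those counted.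

As for a further pair of this class, the gap in electronic energy stands for the gap in free energy, give or take 0.7 kcal/mol in eight cases of ten; the barriers themselves move at least twice as far: 15.0 kcal/mol in the median against 0.3 kcal/mol; the 0.7 kcal/mol comes from the spread of the gaps' moves and says nothing of the error of the harmonic treatment.

The gap of this pair moves by 0.4 kcal/mol, which lies within the 0.7 kcal/mol that covers eight cases of ten; the order of the two holds, with the methyl member the lower in electronic energy as in free energy.

How often such an estimate holds was counted on some computed cases of the class; for further cases it may hold less often.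

Outside that comparison, on the same geometries, the more reliable ωB97M-V/def2-TZVP gives electronic barriers of 13.8 kcal/mol for the bromo member and 10.8 kcal/mol for the methyl member.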